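`[CH+]([CH:4]=[CH2:9])/[CH:1]=[CH:7]/[CH:2]1CC1`

One new bond has to be made, C9-C7, and nothing has to be broken outright. In the same step C9-C4 drops to a single bond, C1-C7 drops to a single bond, and the bond from C1 to the carbon that starts with the formal positive charge rises to a double bond. I read the starting cation `[CH2:9]=[CH:4][CH+]/[CH:1]=[CH:7]/[CH:2]1CC1` as a chain of five carbons: C9, C4, the carbon that carries the formal positive charge, C1 and C7. C9 is a plain methylene end, and C7 at the other end carries a cyclopropyl group through its ring carbon C2. Joining the two ends gives `C1=[CH:1][C@@H:7]([CH:2]2CC2)[CH2:9][CH+:4]1`. That product is a five-membered ring with one carbon-carbon double bond. As drawn, the formal positive charge now sits on C4 and the cyclopropyl group stays on C7.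

What a synthetic chemist wants from the calculation is the price of that closure. The saddle point and the minima on both sides were optimised at B3LYP-D3(BJ)/def2-SVP, in gas phase; each other level here is a single point on those structures. How high is the barrier to closing C9-C7? Does the ring product lie above or below the open cation? And what does each number come to on the same structures at other levels?

Barriers are counted from the reactant at its lowest located minimum; unless something else is named they are given in electronic energy, in the gas phase, at B3LYP-D3(BJ)/def2-SVP. For the closure itself the calculation finds a barrier in electronic energy above the reactant at its lowest located minimum at B3LYP-D3(BJ)/def2-SVP in the gas phase that comes to 20.0 kcal/mol. For the ring product against the open cation it gives a reaction energy of 4.2 kcal/mol in electronic energy between the separate, relaxed molecules of the two sides at B3LYP-D3(BJ)/def2-SVP in the gas phase.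

Those two figures are the starting point. Next come the single points, one level at a time, with the structures left untouched. For the closure, the first single point yields a barrier in electronic energy above the reactant at its lowest located minimum at M06-2X/def2-TZVP//B3LYP-D3(BJ)/def2-SVP in the gas phase that comes to 17.5 kcal/mol. The ring product comes with a reaction energy of 1.1 kcal/mol in electronic energy between the separate, relaxed molecules of the two sides at M06-2X/def2-TZVP//B3LYP-D3(BJ)/def2-SVP in the gas phase. Set against B3LYP-D3(BJ)/def2-SVP, M06-2X/def2-TZVP//B3LYP-D3(BJ)/def2-SVP lowers the barrier, counted from the reactant at its lowest located minimum, by 2.6 kcal/mol, both in electronic energy in the gas phase.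

The same two questions now go to the other single point. On these structures the calculation arrives at a barrier in electronic energy above the reactant at its lowest located minimum at ωB97X-D/def2-TZVP//B3LYP-D3(BJ)/def2-SVP in the gas phase that comes to 17.2 kcal/mol. For the ring product there is a reaction energy of -1.6 kcal/mol in electronic energy between the separate, relaxed molecules of the two sides at ωB97X-D/def2-TZVP//B3LYP-D3(BJ)/def2-SVP in the gas phase. Set against B3LYP-D3(BJ)/def2-SVP, ωB97X-D/def2-TZVP//B3LYP-D3(BJ)/def2-SVP lowers the barrier, counted from the reactant at its lowest located minimum, by 2.8 kcal/mol, both in electronic energy in the gas phase.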